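Start with what the drawing shows: `C/[CH:2]=[CH:3]/[CH2:9][O:4]/[CH:6]=[CH:5]\c1ccc(Cl)cc1>>C[C@@H:2]([CH:3]=[CH2:9])[C@H:5](c1ccc(Cl)cc1)[CH:6]=[O:4]`. C2 carries a methyl group, and C5 carries the chlorophenyl ring. C9 is a methylene end joined to O4, and O4 is joined on its other side to C6. C5-C2 is the new bond, and O4-C9 breaks. C6-O4 rises to a double bond, as does C9-C3; C5-C6 and C3-C2 each drop to a single bond. As drawn, from left to right, this step is a Claisen-type [3,3]-sigmatropic rearrangement of an allyl vinyl or allyl aryl ether, sulfide or amine. At the transition state the reacting atoms form a ring of six atoms, in a chair shape.

What has to be known? How high is that saddle point, and does the figure depend on the kind of energy and on where the count starts? A figure needs its terms: what follows is electronic energy at ωB97M-V/def2-TZVP on geometries from B3LYP-D3(BJ)/def2-SVP in the gas phase, with each barrier counted from the reactant at its lowest located minimum, wherever nothing else is named. The step faces a 30.1 kcal/mol barrier in electronic energy above the reactant at its lowest located minimum at ωB97M-V/def2-TZVP//B3LYP-D3(BJ)/def2-SVP in the gas phase.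

Is that bare figure the whole answer? What does zero-point energy do to it? The calculation has a 28.6 kcal/mol barrier in electronic energy with zero-point energy above the reactant at its lowest located minimum at ωB97M-V/def2-TZVP//B3LYP-D3(BJ)/def2-SVP in the gas phase. Enthalpy is the next kind to ask about, and here the step shows a 28.2 kcal/mol barrier in enthalpy above the reactant at its lowest located minimum at ωB97M-V/def2-TZVP//B3LYP-D3(BJ)/def2-SVP in the gas phase. And free energy? The saddle point stands at a 30.8 kcal/mol barrier in free energy (harmonic, 1 atm) above the reactant at its lowest located minimum at ωB97M-V/def2-TZVP//B3LYP-D3(BJ)/def2-SVP in the gas phase. At B3LYP-D3(BJ)/def2-SVP in the gas phase, free energy (harmonic, 1 atm) in place of electronic energy moves the barrier, counted from the reactant at its lowest located minimum, by 0.7 kcal/mol: the two values count as about the same.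

A sceptic then asks how the soft vibrations are handled. The treatment of low modes after Grimme gives each vibration an entropy between that of a harmonic oscillator and that of a free rotor, closer to the rotor the softer the vibration, while zero-point energy and enthalpy stay harmonic. So treated, the step shows a 29.8 kcal/mol barrier in free energy (low modes after Grimme, 1 atm) above the reactant at its lowest located minimum at ωB97M-V/def2-TZVP//B3LYP-D3(BJ)/def2-SVP in the gas phase.

Does the standard state matter? For the harmonic treatment the answer is a 30.8 kcal/mol barrier in free energy (harmonic, 1 M) above the reactant at its lowest located minimum at ωB97M-V/def2-TZVP//B3LYP-D3(BJ)/def2-SVP in the gas phase. For the low-mode treatment it is a 29.8 kcal/mol barrier in free energy (low modes after Grimme, 1 M) above the reactant at its lowest located minimum at ωB97M-V/def2-TZVP//B3LYP-D3(BJ)/def2-SVP in the gas phase.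

One question remains: from where is the count taken? The minimum at the reactant end of the path is a starting point of its own, and from it the step has a 30.1 kcal/mol barrier in electronic energy above the minimum at the reactant end of the path at ωB97M-V/def2-TZVP//B3LYP-D3(BJ)/def2-SVP in the gas phase.

Where does the step lead? It carries a -12.3 kcal/mol reaction energy in electronic energy between the minima at the two ends of the path at ωB97M-V/def2-TZVP//B3LYP-D3(BJ)/def2-SVP in the gas phase. The calculation also reports a -9.0 kcal/mol reaction energy in electronic energy between the minima at the two ends of the path at B3LYP-D3(BJ)/def2-SVP in the gas phase.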